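Notes to self on one pairing with two ways in. The diene is `FC(F)(F)/[CH:9]=[CH:7]/[CH:4]=[O:5]`. Reading along the chain: the trifluoromethyl group sits on C9, C9 is double-bonded to C7, C7 is singly bonded to C4, and C4 is the carbonyl carbon, double-bonded to O5. The ends of the diene are C9, which carries the trifluoromethyl group and one hydrogen, and O5, which carries no further group. The dienophile is `C1C[CH:1]=[CH:2]1`, a four-membered ring. C1 and C2 are its double-bond carbons, each with one hydrogen and each bonded to one of the ring's two methylene carbons.

Drawn out, the step is `FC(F)(F)/[CH:9]=[CH:7]/[CH:4]=[O:5].C1C[CH:1]=[CH:2]1>>FC(F)(F)[C@H:9]1[CH:7]=[CH:4][O:5][C@H:1]2CC[C@@H:2]12`. Two bonds form: C9-C2 and O5-C1. C4-O5 drops to a single bond, C9-C7 drops to a single bond, C2-C1 drops to a single bond, and C7-C4 rises to a double bond. The new ring holds C9, C7, C4, O5, C1 and C2, and it shares C2-C1 with the four-membered ring.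

Both paths make exactly these bonds, and at either transition state the reacting atoms form a ring of six atoms. The fork lies in the name. On the endo path the rest of the dienophile's ring, the ring that holds C2 and C1, points towards the diene's two inner carbons, C7 and C4, and the product is `FC(F)(F)[C@H:9]1[CH:7]=[CH:4][O:5][C@H:1]2CC[C@H:2]21`. On the exo path that ring points away from C7 and C4, and the product is `FC(F)(F)[C@@H:9]1[CH:7]=[CH:4][O:5][C@H:1]2CC[C@H:2]21`. The two drawings differ only in the configuration at C9.

The forecaster reasoned that the dienophile would bring no second pi system to pull its ring towards the diene. It reasoned that the endo arrangement would push the trifluoromethyl group against a ring methylene just as C9-C2 formed. The forecaster expected that the exo arrangement would leave that group facing only the hydrogen on C2. The forecaster argued that nothing would offset that contact on the endo path. The forecaster expected that the exo path would have the lower barrier, and it guessed a size for the gap too.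

Unless something else is named, barriers are counted from the separated molecules and given in electronic energy, in the gas phase, at ωB97M-V/def2-TZVP//B3LYP-D3(BJ)/def2-SVP. On the two barriers, the blind forecast that the exo path would have the lower barrier does not hold: the barrier in electronic energy above the separated molecules at ωB97M-V/def2-TZVP//B3LYP-D3(BJ)/def2-SVP in the gas phase on the endo path, 18.1 kcal/mol, is lower than that on the exo path, 19.6 kcal/mol. The blind forecast of 1.5 kcal/mol for the gap by which the exo path would lie below the other, both barriers taken in electronic energy above the separated molecules at ωB97M-V/def2-TZVP//B3LYP-D3(BJ)/def2-SVP in the gas phase, came out 3.0 kcal/mol too large.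

Next, what each transition state looks like. The endo saddle point shows lengths of 2.07 Å for C9-C2 and 2.23 Å for O5-C1 at the endo transition state. The exo one shows lengths of 2.11 Å for C9-C2 and 2.19 Å for O5-C1 at the exo transition state. Comparing the carbon-carbon bond across the paths, C9-C2 at the exo transition state, 2.11 Å, is longer than that bond at the endo transition state, 2.07 Å. For the carbon-oxygen bond, O5-C1 at the exo transition state, 2.19 Å, is shorter than that bond at the endo transition state, 2.23 Å.

To say how far each bond has come I need a scale: bond orders are Wiberg bond orders in the IAO basis, at B3LYP-D3(BJ)/def2-SVP. How far along the path do the two saddle points stand? The transition state is early in both paths. Within the endo structure, C9-C2 is further along than O5-C1 at the endo transition state. Across the pair, the two paths are about the same in the share of its change in bond order that C9-C2 has made and the share of its change in bond order that O5-C1 has made, all at the transition state.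

Now the two product sides. The reaction energy in electronic energy between the separate, relaxed molecules of the two sides at ωB97M-V/def2-TZVP//B3LYP-D3(BJ)/def2-SVP in the gas phase on the exo path, -41.4 kcal/mol, and that on the endo path, -40.7 kcal/mol, are about the same.

Back at the barriers, the endo path is favoured over the exo path, of the paths computed: the barrier in electronic energy above the separated molecules at ωB97M-V/def2-TZVP//B3LYP-D3(BJ)/def2-SVP in the gas phase of the endo path lies 1.5 kcal/mol below that of the exo path. A second pair of barriers comes from the level used for the geometries itself: the barrier in electronic energy above the separated molecules at B3LYP-D3(BJ)/def2-SVP in the gas phase on the endo path, 10.9 kcal/mol, is lower than that on the exo path, 12.0 kcal/mol.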